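`O=c1o[cH:1][c:9](Cl)[cH:5][cH:2]1.[CH:6]#[CH:8]>>O=C1O[C@H:1]2[C:9](Cl)=[CH:5][C@@H:2]1[CH:6]=[CH:8]2`

`O=c1o[cH:1][c:9](Cl)[cH:5][cH:2]1.CS[C:6]#[CH:8]>>CS[C:6]1=[CH:8][C@@H:1]2OC(=O)[C@H:2]1[CH:5]=[C:9]2Cl`

One class holds both reactions shown: taken from left to right as drawn, either one is a Diels-Alder reaction of a 2-pyrone with an alkyne.

The single change between the two structures is at C6: the hydrogen member carries a hydrogen atom on this alkyne carbon, and the methylthio member carries a methylthio group, attached through its sulfur. On the left-hand side of each reaction stand two separate molecules, the chlorinated pyrone and the alkyne. On the right-hand side stands one bridged bicyclic molecule, in which the ring oxygen and the carbonyl carbon link C1 to C2. Two bonds form in both reactions, C2-C6 and C1-C8, and neither reaction separates any pair of bonded atoms. C2-C5 drops to a single bond, and C1-C9 drops to a single bond. C5-C9 rises to a double bond. C6-C8, a triple bond on the left-hand side, is a double bond on the right-hand side. In the methylthio member, the methylthio group sits on C6 on both sides, directly on an atom whose bonds change: on the left-hand side C6 belongs to the triple bond, and on the right-hand side it is a ring atom that also carries the new bond to C2.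

Either member's reaction energy is a difference between the separate, relaxed molecules of the two sides: right-hand side less left-hand side; reaction energies are ranked with their signs, the more negative being the lower, and not ranked at 1.0 kcal/mol or less apart; neither kind of energy has structures of its own: structures and harmonic frequencies are those of B3LYP-D3(BJ)/def2-SVP; the level B3LYP-D3(BJ)/def2-SVP and the gas phase are common to the four reaction energies; zero-point correction means adding, for each molecule, the energy that its harmonic vibrations keep at absolute zero.

Taken in electronic energy, the reaction energy is -40.8 kcal/mol in the hydrogen member's case and -43.4 kcal/mol in the methylthio member's; the methylthio member's reaction energy is the lower of the two, by 2.6 kcal/mol.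

The hydrogen member's reaction energy in the zero-point-corrected energy amounts to -35.6 kcal/mol, the methylthio member's to -38.9 kcal/mol; the two differ by 3.3 kcal/mol, with the methylthio member the lower.

On paper, the methylthio member's reaction forwards and the hydrogen member's backwards add up to an exchange, whose energy is the methylthio member's reaction energy less the hydrogen member's.

The step from electronic energy to the zero-point-corrected energy changes the reaction energy of the hydrogen member by +5.2 kcal/mol and that of the methylthio member by +4.5 kcal/mol; that takes the difference from -2.6 kcal/mol to -3.3 kcal/mol: a change of 0.7 kcal/mol.

For this class the count runs over 533 pairs, which draw on 315 reactions: this change of the kind of energy shifts a reaction energy by 4.2 kcal/mol and the difference within a pair by 0.2 kcal/mol, median sizes; in eight pairs out of ten the difference changes by at most 0.6 kcal/mol; 414 pairs can be ranked in electronic energy, and in the zero-point-corrected energy the ranking is unchanged in 393, reversed in none and lost, as too close, in 21; that count includes this pair.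

If the pair is a new one of this class, carry the difference in electronic energy over unchanged; eight times out of ten the difference in the zero-point-corrected energy lies within 0.6 kcal/mol of that; the lower member stays the lower in 393 of 414 pairs that can be ranked; for a single reaction energy the median shift is 4.2 kcal/mol, two times the difference's 0.2 kcal/mol or more; whether the harmonic treatment is right in itself, these counts do not say.

This pair: a change of 0.7 kcal/mol in the difference, outside the 0.6 kcal/mol that covers eight pairs in ten; and the methylthio member keeps the lower reaction energy from electronic energy to the zero-point-corrected energy.

How often such an estimate holds was counted on some computed cases of the class; for further cases it may hold less often.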